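`C/[N:6]=[N+:7](\C)[N-:1]c1cc(F)cc(F)c1.C[C:2]#[CH:5]>>C[N:6]1[N:7](C)[N:1](c2cc(F)cc(F)c2)[C:2](C)=[CH:5]1`

`CN(C)C(=O)[N-:1]/[N+:7](C)=[N:6]/C.C[C:2]#[CH:5]>>CN(C)C(=O)[N:1]1[N:7](C)[N:6](C)[CH:5]=[C:2]1C`

Read from left to right, both reactions drawn here are of one class: each is a 1,3-dipolar cycloaddition of an azimine to an alkyne.

The single change between the two structures is the group on N1: the 3,5-difluorophenyl member carries a 3,5-difluorophenyl ring there, bound through a ring carbon, and the dimethylcarbamoyl member carries a dimethylcarbamoyl group, bound through its carbonyl carbon. All other atoms are common to the two reactions. Each azimine is a chain of three nitrogens, N6, N7 and N1, with a methyl group on N6 and another on N7. N6 and N7 are joined by a double bond, N7 and N1 by a single bond; the formal positive charge stands on N7 and the formal negative charge on N1. The partner in both reactions is propyne, with a methyl group on C2 and a hydrogen on the terminal C5.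

Two bonds form: N6-C5 and N1-C2. N6-N7 drops to a single bond, and the C5-C2 triple bond of propyne is drawn as a double bond in the product. None of the links present in the reactants is severed. The varied group therefore sits directly on an atom that gains a bond. Each product is a neutral five-membered ring running N1, N7, N6, C5, C2 and back to N1, which places the methyl-bearing C2 next to the group-bearing N1.

One set of geometries, from B3LYP-D3(BJ)/def2-SVP, serves both levels; gaps of 1.0 kcal/mol or less are left uncalled; a barrier means, for both members, the height above the separated molecules; all barriers here are electronic energies in the gas phase.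

At B3LYP-D3(BJ)/def2-SVP, the 3,5-difluorophenyl member has a barrier of 12.0 kcal/mol and the dimethylcarbamoyl member one of 10.9 kcal/mol, a gap of 1.1 kcal/mol with the dimethylcarbamoyl member as the lower.

The 3,5-difluorophenyl member comes to a barrier of 16.8 kcal/mol at ωB97M-V/def2-TZVP, the dimethylcarbamoyl member to one of 17.2 kcal/mol; at 0.4 kcal/mol apart the two are too close to call.

Going from B3LYP-D3(BJ)/def2-SVP to ωB97M-V/def2-TZVP, the barrier of the 3,5-difluorophenyl member moves by +4.8 kcal/mol, that of the dimethylcarbamoyl member by +6.3 kcal/mol; the gap between the two, counted as the dimethylcarbamoyl member's barrier less the 3,5-difluorophenyl member's, changes from -1.1 kcal/mol to +0.4 kcal/mol, by 1.5 kcal/mol.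

With 354 pairs of 297 reactions of this class counted, 6.0 kcal/mol is the median size of a barrier's move and 0.5 kcal/mol that of a gap's; eight of ten gaps move by 1.6 kcal/mol or less; 213 of the pairs have a gap that is called at B3LYP-D3(BJ)/def2-SVP: at ωB97M-V/def2-TZVP the order is kept in 187 of these, turned round in 1 and too close to call in 25; this pair is one of those counted.

For a further pair of this class, carry the gap over from B3LYP-D3(BJ)/def2-SVP to ωB97M-V/def2-TZVP unchanged and allow 1.6 kcal/mol, which covers eight cases of ten; the barriers themselves move at least twice as far: 6.0 kcal/mol in the median against 0.5 kcal/mol; how true either level is lies outside these numbers.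

Here the gap moves by 1.5 kcal/mol, which is within the allowance of 1.6 kcal/mol; and the order that is called at B3LYP-D3(BJ)/def2-SVP cannot be called at ωB97M-V/def2-TZVP.

How often such an estimate holds was counted on some computed cases of the class; for further cases it may hold less often.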